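Two new carbon-carbon bonds have to be made in `CO/[C:4]([CH:2]=[CH2:3])=[CH:8]\CCC/[CH:9]=[CH:7]/C(F)(F)F>>CO[C:4]1=[CH:2][CH2:3][C@H:7](C(F)(F)F)[C@H:9]2CCC[C@H:8]12`: C3-C7 and C8-C9. No bond has to be cut outright; the remaining work is a reshuffling of double bonds along the chain. The step drawn here, read from left to right, is an intramolecular Diels-Alder reaction.

Take the starting material atom by atom. The reactant `[CH2:3]=[CH:2]/[C:4](=[CH:8]/CCC/[CH:9]=[CH:7]/C(F)(F)F)OC` is an open chain with three carbon-carbon double bonds. The diene runs C3, C2, C4, C8. C3 is a bare terminal methylene with no substituent, and C2 carries one hydrogen. C4 has no hydrogen and bears the methoxy group through oxygen. C8 carries one hydrogen and one end of a tether of three methylene groups. The other end of that tether sits on C9, which also carries one hydrogen and is double-bonded to C7. C7 carries one hydrogen and the trifluoromethyl group. So each end of the diene meets one end of the other alkene: the bare methylene C3 faces the carbon with the trifluoromethyl group, and C8 faces the carbon with the tether.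

Now the bookkeeping on the bonds. C3-C7 forms and C8-C9 forms. C3-C2 drops to a single bond, C4-C8 drops to a single bond, and C7-C9 drops to a single bond. C2-C4 rises to a double bond. Three double bonds go in and one comes out.

The product `CO[C:4]1=[CH:2][CH2:3][C@H:7](C(F)(F)F)[C@H:9]2CCC[C@H:8]12` is bicyclic. Walking round from C4 through C2, C3, C7, C9 and C8 and back to C4 gives a ring of six carbons. The three methylene groups of the tether, with C8 and C9, make a ring of five carbons, and the two rings share C8-C9. The methoxy group stays on C4, which is now double-bonded to C2, so the product is an enol ether. C3 is a ring methylene between C2 and C7. The trifluoromethyl group stays on C7, and C7, C9 and C8 are drawn as three stereocentres, each with one hydrogen.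

Counted from the minimum at the reactant end of the path, the energies are electronic, at B3LYP-D3(BJ)/def2-SVP in the gas phase; how far a bond has come is measured by the share made of its change in Wiberg bond order from end to end of the path. This step's barrier is 17.5 kcal/mol and its reaction energy -40.5 kcal/mol. The saddle point in numbers: C3-C7 2.37 Å (bond order 0.30) and C8-C9 2.19 Å (bond order 0.36). On the mean the two forming bonds have come 33% of their way at the saddle point; the 166 steps of its class computed alike show a median of 35%, eight of ten between 33% and 38%: this step lies at the lower edge of that span, within a point of its end. These steps split at their median reaction energy, -36.3 kcal/mol: the more downhill half has its saddle points at a median of 34%, the other half at 37%: in this class the bonds have come less far at the saddle points of the more downhill steps; this step is of the more downhill half. Beside two other classes computed alike, from the most downhill on, each with its median reaction energy and the median of how far the bonds have come at its saddle points: this step's class, 166 steps: -36.3 kcal/mol, 35%; a Wolff rearrangement, 90 steps: -23.2 kcal/mol, 40%; a loss of dihydrogen from a cyclohexa-1,4-diene to an arene, 45 steps: -3.4 kcal/mol, 47%. Eight of ten or more of the steps of this step's class keep within 3 points of its median; allow for as much on a next step of the class; less far the more downhill that next step is. At the more reliable ωB97M-V/def2-TZVP the median reaction energy for the Wolff rearrangement would be about -33 kcal/mol in place of -23.2 kcal/mol.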